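`c1[cH:12][c:8](-[n:2]2[c:6](nc3ccc[cH:11][c:4]23)[NH:9]C(Nc2c(C(C)C)cccc2C(C)C)=O)[c:3]([C:5]([F:10])([F:7])F)cc1`

Start with the groups that flank N2-C8 in this molecule, a benzimidazole with a benzene ring on N2 and a urea arm on C6: `c1[cH:12][c:8](-[n:2]2[c:6](nc3ccc[cH:11][c:4]23)[NH:9]C(Nc2c(C(C)C)cccc2C(C)C)=O)[c:3]([C:5]([F:10])([F:7])F)cc1`. Of the four atoms beside the axis, C3 bears a trifluoromethyl group, C12 bears a hydrogen, C6 bears a nitrogen substituent and C4 belongs to a fused ring. The urea arm leaves C6 through N9, runs over a carbonyl to a second nitrogen, and ends in a benzene ring carrying a pair of isopropyl groups. The origin of both energies and geometries is a neural network potential named OrbMol v2. The benzene ring on N2 holds C8, C3 and C12, and the trifluoromethyl carbon C5 hangs from C3 with F7 and F10 among its fluorines. The motion is the passage of two joined aromatic rings through a common plane. Going through the plane brings C6 past C12 and C4 past C3. N9 is bonded to C6 and H12 to C12, and that pair marks one edge of the passage. H11 sits on the ring carbon bonded to C4, and it faces the fluorines on the other edge. A second flat form, C6 beside C3, was left out.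

The drawing leaves several things open. How far do the rings turn toward each other at the saddle point? Does N2-C8 stretch on the way, and does the angle at N2 open? Which atoms come nearest on each edge? Does the trifluoromethyl group sit still or turn? What does the passage cost, and where does the end lie against the start?

Take the shape first. At the transition state the twist of one ring against the other comes to 10°; it is about 85° at the start and about 65° at the end. The dihedral angle C6-N2-C8-C3 is 178° at the transition state. N2-C8 moves from 1.42 Å at the start to 1.44 Å in the transition structure and to 1.42 Å at the end. The angle C4-N2-C8 passes from 126° at the start to 133° in the transition structure and to 127° at the end. At the transition state, where C6 meets C12, N9···H12 is down to 2.05 Å. On the edge where C4 faces C3, the closest contact at the saddle point is H11···F10 at 2.00 Å. At the saddle point the dihedral angle C8-C3-C5-F7 comes to 149°, and a turn about C3-C5 comes with the motion.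

The potential mimics ωB97M-V with def2-TZVPD. Now the energies. Gas-phase electronic energy is meant, counted from the starting form, except where stated. The turn carries a barrier of 32.1 kcal/mol in electronic energy. One starting conformer lies behind the barrier. The step ends 1.1 kcal/mol above its start in electronic energy. Against that stands a return barrier of 31.0 kcal/mol in electronic energy. Adding the thermal terms gives a free energy barrier of 34.0 kcal/mol at 298 K (Grimme's treatment of low modes), and in free energy at 298 K, the end minus the start is 1.6 kcal/mol.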